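Notes to self on `[H]/N=[C:3]1\C[CH:4]1[CH:5]=[C:9]=C>>[H]/N=[C:3]1\C[CH:4]=[CH:5][C:9]1=C`. What sits where, read off the drawing. The reactant `[H]/N=[C:3]1\C[CH:4]1[CH:5]=[C:9]=C` is a three-membered ring. C3 is a ring carbon and carries an exocyclic imine, a double bond to a nitrogen that bears one hydrogen. C4 is a ring carbon too, with one hydrogen, and it carries the allenyl chain: C5, then the central allene carbon C9, then a terminal methylene group. The third ring member is a plain methylene carbon bonded to both C3 and C4, and it keeps both bonds.

Now the bookkeeping. C3-C4 breaks and C3-C9 forms. C3 thus gives up C4 and takes C9 as its neighbour, and the reacting atoms C3, C4, C5 and C9 make a ring of four atoms at the transition state. C9-C5 drops to a single bond, and C5-C4 rises to a double bond. The product `[H]/N=[C:3]1\C[CH:4]=[CH:5][C:9]1=C` is a five-membered ring. It has one double bond inside the ring and two outside it, namely the imine on C3 and the methylene group on C9.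

What would one expect without any number? The forecaster reasoned that stretching the ring bond should be comparatively easy, on the mistaken premise that radical character growing on C3 could spread over a neighbouring imine (C3 is the imine carbon itself, and would become a σ radical, orthogonal to the imine's π bond). It reasoned that the electron left on C4 would likewise spread over C5 and C9. Taking both termini to be stabilised in this way, and with relief of the small ring added, the forecaster expected a barrier below that of a plain cyclopropane opening. For the geometry it pictured a ring that would be almost open at the saddle point, with the new contact expected to be longer than the stretched old bond. The breaking bond should therefore have the greater progress of the two.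

On to the saddle point itself. The calculation gives C3-C4 at 1.72 Å and C3-C9 at 2.00 Å at the transition state. On the ring bond: the forecast of 2.15 Å for C3-C4 is 0.43 Å longer than the calculated value. On the new bond: the forecast of 2.35 Å for C3-C9 is 0.35 Å longer than the calculated value.

Lengths alone do not tell how much bonding is there, so I turn to bond orders. A word on definitions: the charges are IAO charges and the bond orders are of Wiberg's kind, in the IAO basis, at B3LYP-D3(BJ)/def2-SVP on the data set's geometries. The calculation gives C3-C4 with a bond order of 0.63 at the transition state and C3-C9 with a bond order of 0.43. The two chain bonds come out as C9-C5 with a bond order of 1.56 and C5-C4 with a bond order of 1.27. As shares of the whole change: C3-C4 has made 37% of its change in bond order, and C3-C9 has made 42% of its change in bond order. On the two changing bonds: the blind forecast that C3-C4 would be further along than C3-C9 at the transition state stays open: the calculation does not settle it. For the average, on average the two forming and breaking bonds stand at 39% of their change in bond order at the transition state. On where the saddle point stands between the two sides: this is an early transition state.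

Does much charge build up on the atoms that trade partners? The calculation puts 0.17 e on C3 at the transition state, -0.01 e on C9 and -0.11 e on C4.

Now the energies, with the convention up front: the level is B3LYP-D3/TZVP in the gas phase and the energies are given in electronic energy, unless something else is named; a barrier is counted from the reactant as the data set optimised it on its own. Bond orders and charges are ours, at B3LYP-D3(BJ)/def2-SVP on the geometries of the RGD1 data set; the energies are that set's own, at B3LYP-D3/TZVP; the set assigned the saddle point to this reaction with a trained classifier, and it reports no path followed from it at a DFT level. The data set lists this step in the opposite direction: the side told here as the reactant is the one that it lists as the product, and the barrier told here is counted from the data set's own energies of the saddle point and of that side.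

How high is the climb? The calculation gives a barrier of 48.8 kcal/mol in electronic energy at B3LYP-D3/TZVP in the gas phase (above the reactant as the data set optimised it on its own). On the barrier: the blind forecast of 33.0 kcal/mol for the barrier in electronic energy at B3LYP-D3/TZVP in the gas phase (above the reactant as the data set optimised it on its own) lies 15.8 kcal/mol under the calculated value. How do the two sides compare? The calculation gives a -51.8 kcal/mol reaction energy in electronic energy at B3LYP-D3/TZVP in the gas phase (between the molecules of the two sides, each as the data set optimised it on its own). For the way back, the calculation gives a 100.7 kcal/mol reverse barrier in electronic energy at B3LYP-D3/TZVP in the gas phase (above the product as the data set optimised it on its own).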